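`CC(C)/[CH:6]=[S+:7]/[O-:3].Fc1cccc([CH:9]=[CH2:2])c1>>CC(C)[C@@H:6]1[S:7][O:3][CH2:2][C@H:9]1c1cccc(F)c1`

`CC(C)/[CH:6]=[S+:7]/[O-:3].C1CC([CH:9]=[CH2:2])C1>>CC(C)[C@H:6]1[S:7][O:3][CH2:2][C@@H:9]1C1CCC1`

Read from left to right, both reactions drawn here are of one class: each is a 1,3-dipolar cycloaddition of a sulfine (a thiocarbonyl oxide) to an alkene.

In both reactions the sulfine is the same molecule: C6 carries an isopropyl group and one hydrogen and is double-bonded to S7, which bears the formal positive charge and is singly bonded to O3, the atom with the formal negative charge. The alkene in each reaction has a terminal methylene carbon, C2, double-bonded to C9, which carries one hydrogen. The same two bonds form in both, C6-C9 and O3-C2, and no bond is drawn as breaking. C6-S7 drops to a single bond, and C9-C2 drops to a single bond. The one group that is changed sits directly on C9, an atom that takes up a new bond. In the 3-fluorophenyl member it is a benzene ring joined to C9 and bearing fluorine at the meta position; in the cyclobutyl member it is a saturated ring of four carbons joined to C9 through one of them. Each product is a neutral, saturated five-membered ring that runs through S7, O3, C2, C9 and C6 and closes back to S7. C6 bears the isopropyl group, and C9 bears the 3-fluorophenyl group in the 3-fluorophenyl member and the cyclobutyl group in the cyclobutyl member, with the configuration at C6 and C9 defined in each drawing.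

A gap is called only where it is larger than 1.0 kcal/mol; every barrier below is an electronic energy at B3LYP-D3(BJ)/def2-SVP; both members' barriers are counted from the separated molecules; the energies in both media rest on the geometries optimised in the gas phase. Each member's transition state is the exo one; the endo paths are not compared here.

In the gas phase the calculation gives 7.4 kcal/mol for the 3-fluorophenyl member and 11.1 kcal/mol for the cyclobutyl member: the 3-fluorophenyl member has the lower one, by 3.7 kcal/mol.

For the 3-fluorophenyl member the barrier in a conductor-like polarizable continuum model of acetonitrile is 10.3 kcal/mol, for the cyclobutyl member it is 12.9 kcal/mol; between the two lies a gap of 2.6 kcal/mol, the 3-fluorophenyl member being the lower.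

Going from the gas phase to the conductor-like model of acetonitrile, the barrier of the 3-fluorophenyl member moves by +2.9 kcal/mol, that of the cyclobutyl member by +1.8 kcal/mol; the gap, the cyclobutyl member's barrier less the 3-fluorophenyl member's, goes from +3.7 kcal/mol to +2.6 kcal/mol: a move of 1.1 kcal/mol.

Taking the counted pairs of the class together, 436 pairs of 356 reactions, the median size of a barrier's move is 2.2 kcal/mol, that of a gap's move 0.7 kcal/mol; 1.1 kcal/mol or less holds for eight of ten gaps; the order that is called in the gas phase, in 297 pairs, stands in the conductor-like model of acetonitrile in 252, is turned round in none and is too close to call in 45; this pair is one of those counted.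

When a further pair of the class is taken up, take the gap in the gas phase as the estimate of the gap in the conductor-like model of acetonitrile, usually to within 1.1 kcal/mol; a barrier by itself moves by 2.2 kcal/mol in the median, at least twice as far as a gap (0.7 kcal/mol); these numbers leave aside how near the continuum model comes to the truth.

For this pair the gap's move is 1.1 kcal/mol: within the 1.1 kcal/mol of eight in ten; and the order stands: the lower barrier is the 3-fluorophenyl member's in the gas phase and in the conductor-like model of acetonitrile.

How often such an estimate holds was counted on some computed cases of the class; for further cases it may hold less often.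

The def2-SVP basis is too small for the bonds of oxidised sulfur. Outside that comparison, on the same geometries, the more reliable ωB97M-V/def2-TZVP gives gas-phase barriers of 18.7 kcal/mol for the 3-fluorophenyl member and 22.2 kcal/mol for the cyclobutyl member.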